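Notes to self on the ring closure between `Br[C:6]#[N+:7][O-:2]` and `CC[C:8](C)=[CH2:4]`, giving `CC[C@:8]1(C)[O:2][N:7]=[C:6](Br)[CH2:4]1`.

Bonds that have to be made: C6-C4 forms and O2-C8 forms. Nothing breaks outright. In the drawings, C6-N7 drops to a double bond, and C4-C8 drops to a single bond. The whole thing as drawn is `Br[C:6]#[N+:7][O-:2].CC[C:8](C)=[CH2:4]>>CC[C@:8]1(C)[O:2][N:7]=[C:6](Br)[CH2:4]1`.

Reading the structures. C6 carries the bromine and is joined to N7, which carries a formal positive charge; O2 sits on N7 with a formal negative charge. On the alkene side, C4 is the methylene end and C8 is the carbon that bears the methyl and the ethyl group. In the product, C8 has four different neighbours, so it is a stereocentre, and both formal charges are gone. The product ring is five-membered, made up of O2, N7, C6, C4 and C8. At the transition state the reacting atoms likewise form a ring of five atoms.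

Questions I want answered by walking along the path. How high is the climb? Where on the path does the transition state lie? How long are the two new bonds there, and how much bond order do they carry? Do the bond changes come in one go or in separate stages? And what do the two new bonds look like at the product end?

Conventions, so I do not mix things up later: the level is B3LYP-D3(BJ)/def2-SVP in the gas phase and the energies are given in electronic energy, unless something else is named; a barrier is counted from the complex of the two partners. Also, by bond order is meant the Wiberg bond order in the IAO basis, by charge the IAO charge.

Start with the top of the profile. What to look at there is the pair of gaps between the two molecules, from C6 across to C4 and from O2 across to C8. In the calculation, 23% into the stretch of the path in which the bonds change, the electronic energy at B3LYP-D3(BJ)/def2-SVP in the gas phase stands at 10.6 kcal/mol above the complex of the two partners; C6-C4 is 2.29 Å long (bond order 0.24), O2-C8 is 2.52 Å long (0.15). That point is the saddle itself: the transition state lies at 23% of the stretch of the path in which the bonds change. On the position, judged by how far the bond changes have come, the transition state is early.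

The path's own height is a 10.6 kcal/mol barrier in electronic energy above the complex of the two partners at B3LYP-D3(BJ)/def2-SVP in the gas phase. A single-point check on the same geometry yields a 13.7 kcal/mol barrier in electronic energy above the complex of the two partners at ωB97M-V/def2-TZVP//B3LYP-D3(BJ)/def2-SVP in the gas phase.

Next, the shape of the bond changes. The computed path says that along the path the bonds change in one stage. For each of the two new bonds I note a marker of progress. For the carbon-carbon one, C6-C4 reaches half of its change at 40% of the stretch of the path in which the bonds change. For the carbon-oxygen one, O2-C8 reaches half of its change at 55% of that stretch.

Finally the product end. Look at the same two contacts again, now as ring bonds, and at where the energy stands. At the close, 100% into the stretch of the path in which the bonds change, the electronic energy at B3LYP-D3(BJ)/def2-SVP in the gas phase stands at 39.1 kcal/mol below the complex of the two partners; C6-C4 is 1.53 Å long (bond order 0.99), O2-C8 is 1.63 Å long (0.80).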